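`C/[N:2]=[N+:8](\C)[N-:7]C(=O)C(F)(F)F.C=CC[CH:6]=[CH2:9]`

On the board we have the same molecule twice, `C/[N:2]=[N+:8](\C)[N-:7]C(=O)C(F)(F)F`, a chain of three nitrogens, N2, N8 and N7. N2 and N8 each carry a methyl group, N8 has a formal plus charge, and N7 has a formal minus charge and a trifluoroacetyl group. Its partner is a terminal alkene with the double bond between C6 and C9. In one member that alkene is `C=CC[CH:6]=[CH2:9]`, with an allyl group on C6. In the other it is `[CH2:9]=[CH:6]C(=O)OC`, with a methoxycarbonyl group on C6. C9 is a methylene end in both. The group that varies sits right on an atom that gains a bond: N2-C6 forms at C6, and N7-C9 forms at the other end of the alkene.

The forecaster reasoned that the ester group would lower the empty orbital of the alkene and make C9 the more electrophilic end for N7 to attack. The forecaster expected the allyl group to give no strong polarization and to leave a wider gap between the interacting orbitals. It concluded that the methoxycarbonyl member would have the lower barrier, and it guessed a size for the gap between the two barriers as well.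

What follows is electronic energy at ωB97M-V/def2-TZVP on geometries from B3LYP-D3(BJ)/def2-SVP in the gas phase wherever nothing else is named, with each barrier counted from the separated molecules. Each member's transition state is the endo one; the exo paths are not compared here. On the direction of the effect, the blind forecast that the methoxycarbonyl member would have the lower barrier holds: the barrier in electronic energy above the separated molecules at ωB97M-V/def2-TZVP//B3LYP-D3(BJ)/def2-SVP in the gas phase for the methoxycarbonyl member, 5.6 kcal/mol, is lower than that for the allyl member, 14.8 kcal/mol. The blind forecast of 5.0 kcal/mol for the gap by which the methoxycarbonyl member would lie below the other, both barriers taken in electronic energy above the separated molecules at ωB97M-V/def2-TZVP//B3LYP-D3(BJ)/def2-SVP in the gas phase, came out 4.2 kcal/mol too small. In the calculation, the barrier in electronic energy above the separated molecules at ωB97M-V/def2-TZVP//B3LYP-D3(BJ)/def2-SVP in the gas phase of the allyl member lies 9.2 kcal/mol above that of the methoxycarbonyl member.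

Now we look at the two transition states, starting at C6, where the group sits. N2-C6 at the transition state of the methoxycarbonyl member, 2.27 Å, is longer than that bond at the transition state of the allyl member, 2.13 Å. At the methylene end, N7-C9 at the transition state of the methoxycarbonyl member, 1.94 Å, is shorter than that bond at the transition state of the allyl member, 2.05 Å. Within each member, N7-C9 at the transition state of the methoxycarbonyl member, 1.94 Å, is shorter than N2-C6, 2.27 Å, and N7-C9 at the transition state of the allyl member, 2.05 Å, is shorter than N2-C6, 2.13 Å.

Bond orders are Wiberg bond orders in the IAO basis, at B3LYP-D3(BJ)/def2-SVP. How evenly do the two new bonds grow? The synchronicity at the transition state of the allyl member, 1.00, is larger than that at the transition state of the methoxycarbonyl member, 0.78. The mean share of their change in bond order that the two forming bonds have made at the transition state of the methoxycarbonyl member, 39%, and that at the transition state of the allyl member, 42%, are about the same. For the allyl member, at the transition state of the allyl member, N2-C6 and N7-C9 are about equally far along, and the transition state of the allyl member is central. For the methoxycarbonyl member, the transition state of the methoxycarbonyl member is early.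

Where does each step end? The reaction energy in electronic energy between the separate, relaxed molecules of the two sides at ωB97M-V/def2-TZVP//B3LYP-D3(BJ)/def2-SVP in the gas phase for the allyl member, -45.7 kcal/mol, is lower than that for the methoxycarbonyl member, -44.1 kcal/mol.

Does the barrier go along with a bond length at the transition state?

In this pair the lower barrier in electronic energy above the separated molecules at ωB97M-V/def2-TZVP//B3LYP-D3(BJ)/def2-SVP in the gas phase goes with the shorter N7-C9 distance at the transition state.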